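Look at the groups on the drawing first: `COC1=[CH:1][C@@H:10]2[N:6]=[N:9][C@@:2]1(C(C)(C)C)[N:7]=[N:4]2>>COc1[c:2](C(C)(C)C)[n:9][n:6][cH:10][cH:1]1.[N:4]#[N:7]`. The step drawn here, read from left to right, is a retro-Diels-Alder loss of dinitrogen from the bicyclic adduct of an azine and an alkyne.

C2 is a bridgehead carbon with a tert-butyl group and no hydrogen, and the carbon next to it in the carbon bridge carries a methoxy group. The other bridgehead, C10, carries one hydrogen. Beside C10 stands C1, also with one hydrogen, and C1 is double-bonded to the methoxy-bearing carbon. Three bridges of two atoms each join C2 and C10: that carbon pair, the pair N6 and N9, and the pair N7 and N4. Each bridge holds a double bond, and each ring of the cage as drawn has six atoms.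

Two bonds break: C2-N7 and N4-C10. The pair N7 and N4 leaves as free dinitrogen, with N7-N4 now a triple bond. The rest of the cage becomes one six-membered ring through C2, N9, N6, C10, C1 and the methoxy-bearing carbon, with its two nitrogens adjacent. In that ring C2-N9, C10-N6 and C10-C1 gain double-bond character, while N6-N9 is no longer a plain double bond. Beyond its ring neighbours, C2 now bears the tert-butyl group and C10 its hydrogen.

Both barriers start from the reactant at its lowest located minimum; B3LYP-D3(BJ)/def2-SVP is the level of geometries, harmonic frequencies and energies alike; the gas is ideal, 1 atm, 298.15 K; in this class one molecule passes through the saddle point. Three terms lead from the electronic barrier to the free energy of activation: zero-point energy, thermal enthalpy, and minus the temperature times the entropy, each as a change. A correction of -0.7 kcal/mol leads from this step's barrier of 1.1 kcal/mol in electronic energy to 0.4 kcal/mol in free energy. Over 53 counted steps of the class: a median correction of -0.8 kcal/mol, -1.0 kcal/mol to -0.7 kcal/mol for four in five; this step's correction lies at the upper end of that range. The rule to carry over: electronic barrier less 0.8 kcal/mol gives the barrier in free energy, within 0.2 kcal/mol for at least four in five counted steps. Checked on this step itself: 0.3 kcal/mol from the rule, 0.4 kcal/mol from the calculation, a distance of 0.1 kcal/mol, inside the margin.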